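`O=[C:7]=[CH:8]Cl.C[Si](C)(C)OC[CH:5]=[O:2]>>C[Si](C)(C)OC[C@H:5]1[C@@H:8](Cl)[C:7](=O)[O:2]1`

`O=[C:7]=[CH:8]F.C[Si](C)(C)OC[CH:5]=[O:2]>>C[Si](C)(C)OC[C@H:5]1[C@@H:8](F)[C:7](=O)[O:2]1`

Each of the two reactions drawn here, read from left to right, is a [2+2] cycloaddition of a ketene with a carbonyl compound to a beta-lactone.

The single change between the two structures is the halogen on the ketene: the chloro member carries a chlorine atom on C8, the fluoro member a fluorine atom on that carbon. Everything else in the two drawings is the same. In each ketene, C8 holds the halogen and one hydrogen and is double-bonded to C7, which is in turn double-bonded to its own oxygen. The partner in both members is one aldehyde, with C5 as the carbonyl carbon and O2 as the carbonyl oxygen. C5 carries a hydrogen and a methylene group, and that methylene is bonded to an oxygen that bears a trimethylsilyl group. In both reactions, C8-C5 forms and C7-O2 forms. C8-C7 drops to a single bond. C5-O2 drops to a single bond. The halogen sits directly on C8, an atom of a new bond, and next to C7. Each product is a four-membered lactone. Its ring runs through O2, C7, C8 and C5, with the carbonyl at C7, the halogen on C8 and the silyl ether side chain on C5.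

A gap is called only where it is larger than 1.0 kcal/mol; the two barriers have the same kind of zero: the separated molecules; the level and the medium stay the same throughout: B3LYP-D3(BJ)/def2-SVP, in the gas phase; the geometries come from B3LYP-D3(BJ)/def2-SVP for both kinds of energy, the harmonic frequencies from the same level; the free energies are for 298.15 K, each molecule taken as an ideal gas at 1 atm; two freely moving molecules have become one body at the saddle point, which trades translation and rotation for vibration, and the free energy counts this trade where the electronic energy does not.

For the chloro member the barrier in electronic energy is 9.5 kcal/mol, for the fluoro member it is 4.7 kcal/mol: the two lie 4.8 kcal/mol apart, and the fluoro member has the lower barrier.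

In free energy the barrier is 25.3 kcal/mol for the chloro member and 20.6 kcal/mol for the fluoro member; the fluoro member's is the lower by 4.7 kcal/mol.

The change from electronic energy to free energy moves the chloro member's barrier by +15.8 kcal/mol and the fluoro member's by +15.9 kcal/mol: the gap (the fluoro member's barrier less the chloro member's) goes from -4.8 kcal/mol to -4.7 kcal/mol and so moves by 0.1 kcal/mol.

Over 461 counted pairs, made of 357 reactions of this class, 14.1 kcal/mol is the median size of a barrier's move and 0.3 kcal/mol that of a gap's; eight of ten gaps move by 0.8 kcal/mol or less; 338 of the pairs have a gap that is called in electronic energy: in free energy the order is kept in 325 of these, turned round in none and too close to call in 13; this pair is among those counted.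

As for a further pair of this class, take the gap in electronic energy as the estimate of the gap in free energy, usually to within 0.8 kcal/mol; a barrier by itself moves by 14.1 kcal/mol in the median, at least twice as far as a gap (0.3 kcal/mol); what is counted is what the change of the kind of energy does to a pair's gap, not the error of the harmonic treatment.

For this pair the gap's move is 0.1 kcal/mol: within the 0.8 kcal/mol that covers eight cases of ten; the order of the two holds, with the fluoro member the lower in electronic energy as in free energy.

How often such an estimate holds was counted on some computed cases of the class; for further cases it may hold less often.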